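Before any number is trusted, look at what the drawing alone allows. The reactant `N[C-:8]1[N:7](N)[CH2:3][N:5]=[NH+:1]1` is a ring of five atoms: C8, N7, C3, N5 and N1. C8 carries a formal negative charge and an amino group outside the ring. Its neighbour N7 carries a second amino group and is joined on its other side to the methylene carbon C3. C3 is bonded to N5, and N5 is drawn with a double bond to N1, which bears a hydrogen and the formal positive charge and closes the ring back to C8. The product `N/[C:8](=[N:7]\N)[NH:1][N:5]=[CH2:3]` is an open chain with no formal charges drawn.

What has to happen between the two drawings? C3-N7 breaks, and with it the ring opens. N5-N1 drops to a single bond, C8-N7 rises to a double bond, and C3-N5 rises to a double bond, so that C3 ends as a terminal methylene group on N5. N1 keeps its hydrogen and stays between C8 and N5.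

That leaves questions which the drawings do not settle. How long is C3-N7 at the points where the energy is known? Where on the path does the transition state lie? How high is the barrier, and does a second level of theory give a different height?

Two conventions have to be fixed at this point. For the energies, what follows is electronic energy at B3LYP-D3(BJ)/def2-SVP in the gas phase wherever nothing else is named, with each barrier counted from the minimum at the reactant end of the path. For the bonds, bond orders are Wiberg bond orders in the IAO basis and charges are IAO charges.

Now follow the path from the ring toward the chain, watching the one bond that holds C3 to N7. On the reactant side of the stretch, at 25% of the stretch of the path in which the bonds change the electronic energy at B3LYP-D3(BJ)/def2-SVP in the gas phase is 6.8 kcal/mol above the minimum at the reactant end of the path, with C3-N7 at 1.71 Å (bond order 0.69).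

Is this point already close to the top? As for the saddle point itself, the transition state lies at 30% of the stretch of the path in which the bonds change. By the measure of the bonds, judged by how far the bond changes have come, the transition state is early.

The next thing to look at is the same bond beyond the top, where the methylene carbon is parting from N7. In the calculation, at 48% of the stretch of the path in which the bonds change the electronic energy at B3LYP-D3(BJ)/def2-SVP in the gas phase is 4.8 kcal/mol above the minimum at the reactant end of the path, with C3-N7 at 1.93 Å (bond order 0.43). The sceptic then asks at which place the bond order has gone through the middle of its change, and the computed path says that C3-N7 is half changed at 42% of the stretch of the path in which the bonds change.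

Does the path hold a second event somewhere, a pause or an intermediate? On that, the path has a single stage.

What remains is the height of the climb. The path's own level yields a barrier of 6.9 kcal/mol in electronic energy above the minimum at the reactant end of the path at B3LYP-D3(BJ)/def2-SVP in the gas phase. A single energy on the same geometries with the second functional yields a barrier of 7.5 kcal/mol in electronic energy above the minimum at the reactant end of the path at ωB97M-V/def2-TZVP//B3LYP-D3(BJ)/def2-SVP in the gas phase.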